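`CC(=O)O[C:7]1=[CH:6][CH2:5][S:2](=O)(=O)[C@H:9]1C`

Two bonds have to break, C5-S2 and C9-S2, and the sulfur atom leaves with its two oxygens. Along with that, C5-C6 rises to a double bond, C7-C9 rises to a double bond and C6-C7 drops to a single bond. The starting structure is a five-membered ring with one sulfur atom in it. C7 carries the acetoxy group and C9 carries a methyl group.

All of these changes are common to the two paths, so what tells the paths apart? The answer has to come from the drawings. The reactants `CC(=O)O[C:7]1=[CH:6][CH2:5][S:2](=O)(=O)[C@H:9]1C` and `CC(=O)O[C:7]1=[CH:6][CH2:5][S:2](=O)(=O)[C@@H:9]1C` are mirror images, with opposite configuration at C9, but either enantiomer can take either path; what tells the paths apart is that the product double bond C7-C9 carries a different name on each side. One path is the E-alkene path, `CC(=O)O[C:7]1=[CH:6][CH2:5][S:2](=O)(=O)[C@H:9]1C>>CC(=O)O/[C:7]([CH:6]=[CH2:5])=[CH:9]/C.O=[S:2]=O`. The other is the Z-alkene path, `CC(=O)O[C:7]1=[CH:6][CH2:5][S:2](=O)(=O)[C@@H:9]1C>>CC(=O)O/[C:7]([CH:6]=[CH2:5])=[CH:9]\C.O=[S:2]=O`. Both give `O=S=O` beside their alkene.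

Before any bond can be judged, a measure has to be fixed: by bond order is meant the Wiberg bond order in the IAO basis, at B3LYP-D3(BJ)/def2-SVP. Three matters are then open. Do the two bonds to sulfur give way evenly at the saddle point? How high is the barrier on each path? What separates the reactant from the products on each side?

Take the bonds to sulfur on the E-alkene path. How far has C5-S2 travelled at the saddle point? C5-S2 has covered 65% of the way to its product bond order at the E-alkene transition state. And how does its partner C9-S2 stand beside it? On that pair, C5-S2 is further along than C9-S2 at the E-alkene transition state. The same question about C5-S2 goes to the other path. C5-S2 has covered 59% of the way to its product bond order at the Z-alkene transition state. Where does the saddle point stand between the two ends of each path? The transition state is central in both paths.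

Up to here the bonds have been the whole story, and now the energies have to be brought in. The level is ωB97M-V/def2-TZVP//B3LYP-D3(BJ)/def2-SVP in the gas phase and the energies are given in electronic energy, unless something else is named; a barrier is counted from the reactant at its lowest located minimum. What height do these two saddle points have? The calculation comes to a 22.2 kcal/mol barrier in electronic energy above the reactant at its lowest located minimum at B3LYP-D3(BJ)/def2-SVP in the gas phase on the E-alkene path. Beside it stands an 18.9 kcal/mol barrier in electronic energy above the reactant at its lowest located minimum at B3LYP-D3(BJ)/def2-SVP in the gas phase on the Z-alkene path.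

A careful reader still wants the two paths set side by side from the common zero. From the E-alkene path to the Z-alkene path the barrier in electronic energy above the reactant at its lowest located minimum at ωB97M-V/def2-TZVP//B3LYP-D3(BJ)/def2-SVP in the gas phase goes down by 4.9 kcal/mol, from 37.3 kcal/mol to 32.4 kcal/mol. With that figure in place, the verdict can be stated: the Z-alkene path is favoured over the E-alkene path, of the paths computed.

What, then, sets the two transition states apart? Start with what they share: the two paths are about the same in the mean share of their change in bond order that the two breaking bonds have made, the share of its change in bond order that C9-S2 has made and the synchronicity, all at the transition state. The bond that remains to ask about is C5-S2. The share of its change in bond order that C5-S2 has made at the E-alkene transition state, 65%, is larger than that at the Z-alkene transition state, 59%.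

One question remains, on the end points of the two paths: what lies between the reactant and the separated products? The reaction energy in electronic energy between the separate, relaxed molecules of the two sides at ωB97M-V/def2-TZVP//B3LYP-D3(BJ)/def2-SVP in the gas phase on the Z-alkene path, 16.5 kcal/mol, is lower than that on the E-alkene path, 18.5 kcal/mol.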